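Start with the groups, and read them off the drawn step: `CC[C:9]([CH2:8]C)([O-:7])[C:1](C1OCCO1)=[O:2]>>CC[C:9](=[O:7])[C@@:1](C1OCCO1)([CH2:8]C)[O-:2]`. On the left, C9 carries the alkoxide oxygen O7 and two ethyl groups, and one of those ethyl groups is attached through its methylene carbon C8. C9 is also bonded to C1, a ketone carbon with its oxygen O2. What else sits on C1? A ring. That ring has five members, two of them oxygen atoms, and it is drawn alike on both sides.

Now look to the right. There the ethyl group with C8 stands on C1, C9 is a ketone carbon, and the negative charge sits on O2. The step drawn here, read from left to right, is an alpha-ketol rearrangement of an alkoxide, a carbon group passing from the carbinol carbon to the carbonyl carbon.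

Which bonds have to change? C8-C1 forms and C9-C8 breaks. O7-C9 rises to a double bond, and C1-O2 drops to a single bond. That leaves you with open questions. Does the ethyl group leave C9 while C1 is still waiting for it, or does C8 hold on to both C9 and C1 at once? At the saddle point, how long are the two bonds, and how far has each come? And how high is the climb?

Take the lengths. The optimised structure has 2.19 Å for C8-C1 and 2.12 Å for C9-C8 at the transition state. Set beside them stand a C9-C8 distance of 1.58 Å at the reactant end of the path and a C8-C1 distance of 1.56 Å at the product end of the path.

How far has each bond come? The charges are IAO charges and the bond orders are of Wiberg's kind, in the IAO basis, at B3LYP-D3(BJ)/ma-def2-SVP (with p functions on hydrogen). The saddle point carries a bond order of 0.39 for C9-C8 at the transition state and a bond order of 0.29 for C8-C1. Put as progress, C9-C8 has made 58% of its change in bond order, and C8-C1 has made 30% of its change in bond order. And the sequence? Along the path C9-C8 changes before C8-C1.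

What of the two carbon-oxygen bonds? The same structure has a bond order of 1.40 for O7-C9 at the transition state and a bond order of 1.50 for C1-O2. Where does the charge go on the travelling carbon? C8 has -0.25 e on C8 at the reactant end of the path and then -0.33 e on C8 at the transition state.

Where does all this put the saddle point on the path? The two forming and breaking bonds have made 44% of their change in bond order on average, and the saddle point is central. How many stages does the path have? The path runs in one stage.

Now the energy. The level is ωB97M-V/def2-TZVP//B3LYP-D3(BJ)/ma-def2-SVP (with p functions on hydrogen) in a conductor-like polarizable continuum model of water, the energies are given in electronic energy and a barrier is counted from the reactant at its lowest located minimum, unless something else is named; the geometries were optimised in that medium too. The calculation gives an 18.9 kcal/mol barrier above the reactant at its lowest located minimum, in electronic energy at ωB97M-V/def2-TZVP//B3LYP-D3(BJ)/ma-def2-SVP (with p functions on hydrogen) in a conductor-like polarizable continuum model of water. The step ends with a reaction energy of -7.6 kcal/mol between the reactant and the product, each at its lowest located minimum, in electronic energy at ωB97M-V/def2-TZVP//B3LYP-D3(BJ)/ma-def2-SVP (with p functions on hydrogen) in a conductor-like polarizable continuum model of water.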